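`CCCc1ccc(-[n:9]2[n:3][n:7][c:2](C)[n:5]2)cc1`

The bonds at stake, C2-N7, N9-N3, C2-N5 and N3-N7, all lie in the tetrazole ring of the reaction as drawn: `CCCc1ccc(-[n:9]2[n:3][n:7][c:2](C)[n:5]2)cc1>>CCCc1ccc([N-:9][N+:5]#[C:2]C)cc1.[N:3]#[N:7]`. The reactant, `CCCc1ccc(-n2nnc(C)n2)cc1`, holds a five-membered ring of four nitrogen atoms and one carbon atom, and it carries two substituents on that ring. The products are `CC#[N+][N-]c1ccc(CCC)cc1` and `N#N`. As drawn, from left to right, this step is a loss of dinitrogen from a 2,5-disubstituted tetrazole to a nitrile imine.

Two bonds break, C2-N7 and N9-N3. Each of them ties one of the pair N3 and N7 to the rest of the ring: C2-N7 runs from that pair to the carbon atom, and N9-N3 runs from it to the nitrogen atom N9. Once both are gone, N3 and N7 leave as dinitrogen, drawn with a triple bond between them. The other three ring atoms, N9, N5 and C2, stay linked as an open chain with N5 in the middle. In that chain, the product is drawn with a triple bond between C2 and N5, a formal positive charge on N5 and a formal negative charge on N9. The reactant as drawn bears no formal charges, and the two charges of the chain cancel, so the product stays neutral overall.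

Now the groups at the reacting atoms. C2 bears a methyl group, and it keeps this group in the product, where the methyl stands on the carbon end of the chain. N9 bears a para-propylphenyl group, bonded to N9 through a carbon atom of the benzene ring, and it keeps this group as well. Each breaking bond therefore starts at a substituted ring atom: C2-N7 at the carbon with the methyl group, N9-N3 at the nitrogen with the para-propylphenyl group. N3, N7 and N5 carry no substituent. The propyl chain stands para to N9 on the benzene ring, and neither the chain nor the benzene ring has a bond on the list of those that change.

A bond's progress is the share made of its change in Wiberg bond order from end to end of the path; the energies, electronic, in the gas phase, at B3LYP-D3(BJ)/def2-SVP, count from the minimum at the reactant end of the path. 39.6 kcal/mol up to the saddle point, +19.7 kcal/mol from end to end of the path. The saddle point in numbers: C2-N7 1.78 Å (bond order 0.53) and N9-N3 2.19 Å (bond order 0.31). The 74 steps of its class, computed alike, have a median of 68% for how far the two breaking bonds have come at the saddle point, and eight of ten lie between 67% and 71%; here it is 68% on the mean: this step lies at that median. Cut in two at their median reaction energy, +20.4 kcal/mol, these steps stand so: the less uphill half has its saddle points at a median of 68%, the other half at 69%: within a point of each other: in this class the two halves do not part; this step is of the less uphill half. The 87 classes computed alike, cut in three by their median reaction energies: in the most downhill third (-107.9 kcal/mol to -31.5 kcal/mol) the classes' saddle points lie at a median of 27%, in the middle third at 39%, in the third at the uphill end (-9.5 kcal/mol to +39.7 kcal/mol) at 51%; this step's class, at +20.4 kcal/mol, is of the last third; for related steps textbooks know this direction, the more downhill the earlier the saddle point, as the Hammond postulate. In this step's class the bonds have come within 3 points of the class's median in eight of ten or more of the steps: so much to allow for on a next step of the class.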